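Question: how far have the forming bonds come at the saddle point of this step, and where does that stand among the steps of its class?

At the reactant end of the path, before any bond has started to change, all the reacting atoms lie in one molecule, and the only ring in it is a dioxolane. The reaction as drawn is `C1COC([C:8](/[CH:2]=[CH:3]/COC[CH:5]=[CH2:6])=[CH2:9])O1>>C1COC([C:8]2=[CH:2][C@@H:3]3COC[C@@H:5]3[CH2:6][CH2:9]2)O1`. As drawn, from left to right, this step is an intramolecular Diels-Alder reaction.

The answer starts from the labels of the reactant. C9 is a methylene end, double-bonded to C8. C8 is joined by a single bond to C2, and C2 is double-bonded to C3, a double bond drawn trans. These four carbons, C9, C8, C2 and C3, make up the diene. The second partner in the same molecule is a vinyl group: C5 bears one hydrogen and is double-bonded to C6, a second methylene end.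

Next come the groups at these atoms. C8 carries the dioxolane ring, bonded through the ring carbon that stands between the two ring oxygens. C2 bears one hydrogen and no other group. C3 bears one hydrogen and the tether, a chain of methylene, ether oxygen and methylene that ends at C5. Three atoms therefore link C3 to C5. C9 and C6 each bear two hydrogens and nothing else.

Two bonds form, C3-C5 and C9-C6, and no bond breaks outright. Four bonds stay in place and change their order: C2-C8 rises to a double bond, while C3-C2, C8-C9 and C5-C6 each drop to a single bond.

The product is `[CH:2]1=[C:8](C2OCCO2)[CH2:9][CH2:6][C@H:5]2COC[C@@H:3]12`. It has a six-membered carbocycle running through C8, C2, C3, C5, C6 and C9, with one double bond, between C2 and C8. C3 and C5 also belong to a five-membered ring, closed by the tether, which holds the ether oxygen. Each of these two carbons keeps one hydrogen and is drawn as a stereocentre. The dioxolane ring stays on C8, which is now an alkene carbon.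

How far a bond has come means the share that it has made of its change in Wiberg bond order between the path's two ends; energies are electronic, at B3LYP-D3(BJ)/def2-SVP, in the gas phase, counted from the minimum at the reactant end of the path. 17.1 kcal/mol up to the saddle point, -42.3 kcal/mol from end to end of the path. The saddle point has C3-C5 at 2.32 Å (bond order 0.29) and C9-C6 at 2.22 Å (bond order 0.38). There the two forming bonds have come 33% of their way on the mean; in its class, 166 steps computed alike, the median is 35% and eight of ten lie between 33% and 38%: this step lies at the lower edge of that span. Cut in two at their median reaction energy, -36.3 kcal/mol, these steps part so: the more downhill half has its saddle points at a median of 34%, the other half at 37%: in this class the bonds have come less far at the saddle points of the more downhill steps; this step is of the more downhill half. Its class beside two others computed alike, in the order of their median reaction energies; each gives that median and the median of how far the bonds have come at the saddle points: this step's class, 166 steps: -36.3 kcal/mol, 35%; a ring closure of an alpha-diazoimine to a 1,2,3-triazole, 54 steps: -22.4 kcal/mol, 20%; a cheletropic loss of sulfur dioxide from a 3-sulfolene to a diene, 408 steps: +1.1 kcal/mol, 54%. At the more reliable ωB97M-V/def2-TZVP the median reaction energy for the cheletropic loss of sulfur dioxide from a 3-sulfolene to a diene would be about +14 kcal/mol in place of +1.1 kcal/mol.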